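`COC(=O)C[C:4]#[N+:3][S-:2].c1cc([C:9]#[CH:1])co1`

How does the barrier of this ring closure respond when the propyl group on C4 is replaced by a (methoxycarbonyl)methyl group?

Let us take it slowly, and start with what you can read off the drawings. The two dipoles are `COC(=O)C[C:4]#[N+:3][S-:2]` and `CCC[C:4]#[N+:3][S-:2]`, and both meet the same alkyne, `[CH:1]#[C:9]c1ccoc1`. In each dipole, C4 is the carbon end and S2 the sulfur end, with N3 between them. On the alkyne, C9 bears the furan ring and C1 bears the terminal hydrogen. Two bonds form, C4-C9 and S2-C1, and an isothiazole ring closes. The group that varies sits directly on C4, an atom that gains a bond. In both members, C4 carries a methylene carbon. In the propyl member that methylene continues into a plain chain, and in the (methoxycarbonyl)methyl member it carries the ester group.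

What should such a change do? The forecaster reasoned that neither group was conjugated with the dipole. It argued that the ester would act on C4 only inductively through the methylene and that this mild pull should slightly dampen the interaction of the dipole's filled orbitals with the alkyne's empty orbital. The forecaster reasoned that the propyl chain would leave the dipole marginally more nucleophilic at C4. The forecaster assumed that both groups would present the same methylene to the new bond and that the distortion of dipole and alkyne would be the same. The forecaster concluded that the two barriers would be effectively the same, with the propyl member slightly lower.

What follows is electronic energy at ωB97M-V/def2-TZVP on geometries from B3LYP-D3(BJ)/def2-SVP in the gas phase wherever nothing else is named, with each barrier counted from the separated molecules. On the two barriers side by side, the blind forecast that the two barriers would come out about the same does not hold: the barrier in electronic energy above the separated molecules at ωB97M-V/def2-TZVP//B3LYP-D3(BJ)/def2-SVP in the gas phase for the (methoxycarbonyl)methyl member, 9.0 kcal/mol, is lower than that for the propyl member, 11.0 kcal/mol. In the calculation, the barrier in electronic energy above the separated molecules at ωB97M-V/def2-TZVP//B3LYP-D3(BJ)/def2-SVP in the gas phase of the propyl member lies 2.0 kcal/mol above that of the (methoxycarbonyl)methyl member. The blind forecast of 0.6 kcal/mol for the gap between the two barriers in electronic energy above the separated molecules at ωB97M-V/def2-TZVP//B3LYP-D3(BJ)/def2-SVP in the gas phase came out 1.4 kcal/mol too small.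

Now take each transition state in turn, and see how its bonds have come along. Bond orders are Wiberg bond orders in the IAO basis, at B3LYP-D3(BJ)/def2-SVP. The group stands on C4. The bond to ask about next is C4-C9. The optimised geometry has C4-C9 at 2.35 Å and S2-C1 at 2.63 Å at the transition state of the (methoxycarbonyl)methyl member. Its counterpart shows C4-C9 at 2.37 Å and S2-C1 at 2.58 Å at the transition state of the propyl member. The two members are about the same in the C4-C9 distance, the mean share of their change in bond order that the two forming bonds have made and the synchronicity, all at the transition state.

S2 stands at the other end of the dipole, and S2-C1 is the next bond to look at. S2-C1 at the transition state of the (methoxycarbonyl)methyl member, 2.63 Å, is longer than that bond at the transition state of the propyl member, 2.58 Å. Within the ester-bearing member, at the transition state of the (methoxycarbonyl)methyl member, S2-C1 and C4-C9 are about equally far along. As for the place of the saddle point on the path, the transition state is early in both members.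

The step ends at the isothiazoles `COC(=O)Cc1nscc1-c1ccoc1` and `CCCc1nscc1-c1ccoc1`. The reaction energy in electronic energy between the separate, relaxed molecules of the two sides at ωB97M-V/def2-TZVP//B3LYP-D3(BJ)/def2-SVP in the gas phase for the propyl member, -83.9 kcal/mol, is higher than that for the (methoxycarbonyl)methyl member, -89.5 kcal/mol.

One more pair of barriers belongs here, for you to set beside the gap above. The barrier in electronic energy above the separated molecules at B3LYP-D3(BJ)/def2-SVP in the gas phase for the propyl member, 7.0 kcal/mol, is higher than that for the (methoxycarbonyl)methyl member, 4.6 kcal/mol.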